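`N#C[C:1]([CH:4]=[CH2:5])=[CH2:3].CC(C)[CH:7]=[O:2]`

Bonds to make and break, by label. C3-C7 forms, joining one end of the four-carbon chain to the carbonyl carbon. C5-O2 forms, joining the other end of that chain to the carbonyl oxygen. Those are the two new bonds, and nothing comes apart entirely. C3-C1 drops to a single bond. C4-C5 drops to a single bond. C7-O2 drops to a single bond. C1-C4 rises to a double bond.

Now the molecules. The diene is `C=CC(=C)C#N`, with labels `N#C[C:1]([CH:4]=[CH2:5])=[CH2:3]`. Its chain runs C3, C1, C4, C5, with a double bond at each end of the chain. C3 and C5 are the two methylene ends, and they are the carbons that take up the new bonds. C1 is an inner carbon and carries the cyano group, so that group stands right next to C3. C4, the other inner carbon, carries one hydrogen.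

The partner is the aldehyde `CC(C)C=O`, with labels `CC(C)[CH:7]=[O:2]`. C7 is the carbonyl carbon, with one hydrogen and an isopropyl group on it, so the isopropyl group stands directly on a reacting atom. O2 is the carbonyl oxygen and carries nothing else.

The product is `CC(C)[C@@H]1CC(C#N)=CCO1`, with labels `CC(C)[C@@H:7]1[CH2:3][C:1](C#N)=[CH:4][CH2:5][O:2]1`. Its ring has six atoms, five carbons and one oxygen, and going round it reads O2, C5, C4, C1, C3, C7. The cyano group stays on C1, which is now a ring alkene carbon. The isopropyl group stays on C7, which is now a stereocentre as drawn, bonded to the ring oxygen, to C3 and to one hydrogen. C3 and C5 are now ring methylene groups.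

This reaction's class has a card, which rests on 30 reactions of our own computing; each is, as drawn, a hetero-Diels-Alder reaction of a diene with a heterodienophile, and has a path that joins its two ends; all of them are computed here along the path that takes the endo approach, and pair a 2-substituted open-chain diene with an aliphatic aldehyde. At ωB97M-V/def2-TZVP//B3LYP-D3(BJ)/def2-SVP in the gas phase, all energies are electronic; a barrier counts from the separated molecules. The card's barriers have a median of 27.0 kcal/mol; eight of ten lie between 19.1 kcal/mol and 29.4 kcal/mol. As an estimate for a member left out, the median of the others has a mean absolute error of 2.6 kcal/mol; for 60% of the members it lies within two kcal/mol. Left out in its turn, this reaction is given 27.0 kcal/mol. The barrier from the calculation itself is 26.1 kcal/mol. Against the card's middle eight tenths this barrier lies inside the span. The estimate came out 0.9 kcal/mol too high, a miss smaller than the card's mean error of 2.6 kcal/mol. At the saddle point, for C3-C7 eight of ten of the card's reactions have 2.03 Å to 2.10 Å, the card estimates 2.06 Å, and the calculation gives 2.07 Å; for C5-O2 eight of ten of the card's reactions have 1.95 Å to 2.04 Å, the card estimates 2.00 Å, and the calculation gives 2.00 Å. Judged by how far the bond changes have come, the transition state is central.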